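The bonds at stake in `c1cc(nc(OC)c1Nc1ncc(Cl)c(n1)Nc1ccc[c:4]c1N(C[CH:5]=[CH2:6])C(/C=C/C)=O)N1CCCC1>>O=C(N1C[C@H:5]([c:4]2c1c(Nc1nc(ncc1Cl)Nc1ccc(nc1OC)N1CCCC1)ccc2)[CH2:6])/C=C/C` are C5-C4 and C6-C5. C5-C4 forms, and C6-C5 becomes single. C4 is the ring carbon that carries the unpaired electron in the reactant. Its neighbour in the benzene ring bears the amide nitrogen, and that nitrogen holds the butenoyl group and the allyl group, whose inner carbon is C5 and whose terminal methylene is C6. The other neighbour of the nitrogen-bearing carbon carries the amine nitrogen that links the benzene ring to the chloropyrimidine. In the product, C5 is a ring member with one hydrogen, and C6 is a methylene group outside the new ring that carries the unpaired electron. The butenoyl double bond is drawn the same on both sides. The drawing shows an attack of an aryl radical on an allyl group that closes a five-membered ring. How far apart do C5 and C4 stand at the transition state, and how far has C6-C5 stretched? The drawn double bond appears as C6-C5 at 1.32 Å at the reactant end of the path. The calculation places C5-C4 at 2.31 Å at the saddle point and C6-C5 at 1.35 Å at the saddle. As drawn, both are single bonds in the product, with C5-C4 at 1.53 Å at the product end of the path and C6-C5 at 1.48 Å in the path's last minimum. What does this ring closure cost, and where does the step finish in energy? For the energies, barriers start from the path's first minimum, as gas-phase electronic energy. The neural network potential OrbMol v2 produced coordinates and energies. The calculation finds a barrier that comes to 3.6 kcal/mol. The step comes with a reaction energy of -33.5 kcal/mol from one end of the path to the other. A single starting conformer lies behind the barrier. The potential was fitted to ωB97M-V in def2-TZVPD.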